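`FC(F)(F)[C:5]1=[C:1](C(F)(F)F)[C@@:9]2(C3OCCO3)O[C@@H:6]1[CH:8]=[CH:4]2>>FC(F)(F)[c:5]1[c:1](C(F)(F)F)[c:9](C2OCCO2)o[cH:6]1.[CH:4]#[CH:8]`

`COC(=O)C[C@:9]12O[C@H:6]([CH:8]=[CH:4]1)[C:5](C(F)(F)F)=[C:1]2C(F)(F)F>>COC(=O)C[c:9]1o[cH:6][c:5](C(F)(F)F)[c:1]1C(F)(F)F.[CH:4]#[CH:8]`

Taken from left to right as drawn, the one reaction is a retro-Diels-Alder loss of an alkyne from a 7-oxanorbornadiene to a furan and so is the other.

The one change between the two structures is the group on C9: a 1,3-dioxolan-2-yl ring in the 1,3-dioxolan-2-yl member, a (methoxycarbonyl)methyl chain in the (methoxycarbonyl)methyl member. The left-hand side of each reaction is a single bicyclic molecule. Its bridgeheads, C9 and C6, are joined in three ways: through an oxygen bridge, through C1 and C5, which share a double bond and each carry a trifluoromethyl group, and through C4 and C8, which share a second double bond. The right-hand side is two molecules, a substituted furan and ethyne. In both members C9-C4 and C6-C8 break, and that sets C4 and C8 free as ethyne, in which C8-C4 rises to a triple bond. The furan ring is made up of the oxygen, C9, C1, C5 and C6. In it, C9-C1 rises to a double bond, C5-C6 rises to a double bond, and C1-C5 drops to a single bond. On the left-hand side the varied group sits directly on the bridgehead C9, an atom whose bonds change, while the other bridgehead, C6, carries a hydrogen. The group is joined to C9 through the carbon between the two oxygens of the dioxolane ring in the one member and through a methylene carbon in the other. On the right-hand side the group sits on the same atom, C9, now a furan carbon bonded to the ring oxygen and to C1.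

Structures are not part of the comparison: reactants and products are the gas-phase ones in both media; right-hand side less left-hand side, taken between the separate, relaxed molecules of the two sides: that is either member's reaction energy; only the medium changes; the reaction energies stay electronic and at B3LYP-D3(BJ)/def2-SVP; which member has the lower, that is the more negative, reaction energy is said only for differences above 1.0 kcal/mol.

The reaction energies in the gas phase are 16.2 kcal/mol (the 1,3-dioxolan-2-yl member) and 14.3 kcal/mol (the (methoxycarbonyl)methyl member), so that the (methoxycarbonyl)methyl member lies 1.9 kcal/mol lower.

Taken in a conductor-like polarizable continuum model of toluene, the reaction energy is 15.1 kcal/mol in the 1,3-dioxolan-2-yl member's case and 13.4 kcal/mol in the (methoxycarbonyl)methyl member's: the (methoxycarbonyl)methyl member is lower in reaction energy by 1.7 kcal/mol.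

The difference, the (methoxycarbonyl)methyl member's reaction energy less the 1,3-dioxolan-2-yl member's, is itself a reaction energy: that of a formal exchange, the (methoxycarbonyl)methyl member's reaction run forwards and the 1,3-dioxolan-2-yl member's run backwards.

The shifts from the gas phase to the conductor-like model of toluene are -1.1 kcal/mol (the 1,3-dioxolan-2-yl member) and -0.9 kcal/mol (the (methoxycarbonyl)methyl member); that takes the difference from -1.9 kcal/mol to -1.7 kcal/mol: a change of 0.2 kcal/mol.

From 157 reactions of this class 202 pairs were formed and counted: one reaction energy shifts by 0.6 kcal/mol and a pair's difference by 0.2 kcal/mol (median sizes); in eight pairs out of ten the difference changes by 0.4 kcal/mol at most; a lower member can be named in the gas phase in 108 pairs: in the conductor-like model of toluene the same member is lower in 101, the other in none, and the call is too close in 7; that count includes this pair.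

For one more pair from the class, estimate the difference in the conductor-like model of toluene by the one in the gas phase; eight times out of ten the two lie within 0.4 kcal/mol; the ranking is kept in 101 of 108 ranked pairs; single reaction energies are shifted at least twice as much, 0.6 kcal/mol against 0.2 kcal/mol in the median; the 0.4 kcal/mol reflects how the differences scatter, not how accurate the continuum model is.

For this pair the rule is off by 0.2 kcal/mol, a miss within the 0.4 kcal/mol that covers eight pairs in ten; the (methoxycarbonyl)methyl member stays the lower member, in the gas phase and in the conductor-like model of toluene.

How often such an estimate holds was counted on some computed cases of the class; for further cases it may hold less often.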